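`CC(=O)c1ccc([C:1](=[O:2])/[CH:5]=[C:4](/C)[O:6][CH:3]=O)cc1`

Question: which bonds change between which atoms in this step, and what barrier belongs to it?

As drawn, a formyl carbon, C3, sits on O6 of the reactant, and a benzene ring sits on C1, right beside the ketone oxygen O2: `CC(=O)c1ccc([C:1](=[O:2])/[CH:5]=[C:4](/C)[O:6][CH:3]=O)cc1>>CC(=O)c1ccc(/[C:1]([O:2][CH:3]=O)=[CH:5]/[C:4](C)=[O:6])cc1`. As drawn, from left to right, this step is a 1,5-shift of an acyl group between the two oxygens of an enol ester of a 1,3-dicarbonyl compound.

The reactant is a formate ester of an enol. C4 bears a methyl group and O6, and it is doubly bonded to C5, a carbon with one hydrogen. C5 is singly bonded to C1, the ketone carbon, which carries O2 through a double bond. The benzene ring on C1 holds an acetyl group at its para position, and that acetyl group stands outside the bonds that change. C3 bears one hydrogen and a second oxygen, doubly bonded; this oxygen has no label, and its bond to C3 stays as drawn. Neither species carries a formal charge.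

The two oxygens O2 and O6 are linked through three carbons, C1, C5 and C4, and C3 is the atom that changes partners between them. O6-C3 breaks and O2-C3 forms. C3 keeps its hydrogen and its doubly bonded oxygen. New in the product are the O2-C3 bond and two double bonds, C1-C5 and C4-O6, while C1-O2 and C4-C5 drop from double to single bonds. C1 now bears the benzene ring, O2 and C5, which makes it an enol ester carbon. C4 now bears the methyl group and O6 as a ketone carbon, and C5 keeps its hydrogen.

The geometries come from B3LYP-D3(BJ)/def2-SVP; the barriers, electronic energies in the gas phase, count from the reactant at its lowest located minimum. From B3LYP-D3(BJ)/def2-SVP to ωB97M-V/def2-TZVP this step's barrier goes from 10.3 kcal/mol to 11.6 kcal/mol: by +1.3 kcal/mol. Eight of ten of the 160 steps of its class computed alike show a move between +1.0 kcal/mol and +2.9 kcal/mol, with a median of +1.8 kcal/mol: this step lies inside that span. In eight of ten or more of these steps the class's median, added to the barrier at B3LYP-D3(BJ)/def2-SVP, gave the barrier at ωB97M-V/def2-TZVP to within 1.1 kcal/mol: on a next step of the class computed alike allow for that much. This step's own sum, 12.1 kcal/mol, misses its barrier at ωB97M-V/def2-TZVP by 0.5 kcal/mol: within the allowance.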